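The oxazol-2-yl member as drawn: `c1ccc([N-:8][N+:7]#[CH:6])cc1.c1coc([C:1]#[N:3])n1>>c1ccc(-[n:8]2[n:7][cH:6][n:3][c:1]2-c2ncco2)cc1`. The trifluoromethyl member as drawn: `c1ccc([N-:8][N+:7]#[CH:6])cc1.FC(F)(F)[C:1]#[N:3]>>FC(F)(F)[c:1]1[n:8](-c2ccccc2)[n:7][cH:6][n:3]1`.

One class holds both reactions shown: taken from left to right as drawn, either one is a 1,3-dipolar cycloaddition of a nitrile imine to a cyano group.

Both reactions start from the same nitrile imine: a phenyl ring on N8, N8 bonded to N7, and N7 triple-bonded to C6, which carries one hydrogen. As drawn, N7 has a formal plus charge and N8 a formal minus charge. Its partner on the left-hand side holds a cyano group in both cases, with C1 triple-bonded to N3. The right-hand side of each reaction is a single neutral molecule built on a five-membered ring of N8, N7, C6, N3 and C1: three nitrogens and two carbons. Two bonds form, C6-N3 and N8-C1. The triple bonds C6-N7 and N3-C1 are gone, and those atom pairs stay joined as bonds of the new ring. The formal charges on N7 and N8 are gone too. The one group that changes sits on C1, directly on an atom whose bonds change, on both sides. In the oxazol-2-yl member it is an oxazole ring, joined through the carbon between its oxygen and its nitrogen. In the trifluoromethyl member it is a carbon bearing three fluorines. On the left, this group is attached to the cyano carbon. On the right, it is attached to a ring carbon, next to N3 and N8.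

Reaction energies are ranked with their signs, the more negative being the lower, and not ranked at 1.0 kcal/mol or less apart; structures are not part of the comparison: reactants and products are those optimised at B3LYP-D3(BJ)/def2-SVP for both levels; either member's reaction energy is a difference between the separate, relaxed molecules of the two sides: right-hand side less left-hand side; the four reaction energies are electronic energies, computed for the gas phase.

At B3LYP-D3(BJ)/def2-SVP, -82.4 kcal/mol is computed as the reaction energy of the oxazol-2-yl member, -86.7 kcal/mol as that of the trifluoromethyl member; the difference comes to 4.3 kcal/mol, and the lower value belongs to the trifluoromethyl member.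

At ωB97M-V/def2-TZVP the oxazol-2-yl member shows a reaction energy of -85.8 kcal/mol, the trifluoromethyl member one of -89.4 kcal/mol, so that the trifluoromethyl member lies 3.6 kcal/mol lower.

The trifluoromethyl member's reaction energy less the oxazol-2-yl member's equals the energy of an exchange on paper, in which the trifluoromethyl member's reaction runs forwards and the oxazol-2-yl member's backwards.

As the level changes, the oxazol-2-yl member's reaction energy shifts by -3.4 kcal/mol, the trifluoromethyl member's by -2.7 kcal/mol; that takes the difference from -4.3 kcal/mol to -3.6 kcal/mol: a change of 0.7 kcal/mol.

From 34 reactions of this class 30 pairs were formed and counted: a pair's difference changes by a median of 0.6 kcal/mol, against 2.0 kcal/mol for a reaction energy alone, both as sizes; in eight pairs out of ten the change is 1.1 kcal/mol or less; ranking is possible at B3LYP-D3(BJ)/def2-SVP for 20 pairs: at ωB97M-V/def2-TZVP the ranking comes out the same in 20, opposite in none, too close to call in none; the pairs counted for the class include this pair.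

If a further pair from the class is to be judged, no correction is applied: the difference at B3LYP-D3(BJ)/def2-SVP is taken over at ωB97M-V/def2-TZVP, and eight times out of ten that misses by 1.1 kcal/mol or less; the lower member stays the lower in 20 of 20 pairs that can be ranked; for a single reaction energy the median shift is 2.0 kcal/mol: at least twice a difference's 0.6 kcal/mol; agreement between the two settings is counted; the accuracy of either level is a separate matter.

In this pair the difference changes by 0.7 kcal/mol, within the rule's 1.1 kcal/mol; the ranking is the same both times: the trifluoromethyl member lies lower at B3LYP-D3(BJ)/def2-SVP and at ωB97M-V/def2-TZVP.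

How often such an estimate holds was counted on some computed cases of the class; for further cases it may hold less often.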